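The ring of atoms in which the bonds change belongs to the reaction `C[C:2](C)([CH:4]=O)[C@:6]1(C)C[C@@H:8]1C>>C[C:2](C)=[C:6](C)C[C@H:8](C)[CH:4]=O`: at the saddle point the reacting atoms C2, C4, C8 and C6 form a ring of four atoms. A carbon-carbon bond forms, two carbon-carbon bonds break and a carbon-carbon single bond becomes a double bond: this step and the other members of its class, steps that start from one molecule, taken from two public data sets and computed anew, share this pattern of bonds. The sorting looks at the changing bonds and at which of them share an atom, at nothing beyond in the molecule; the members hold up to 10 non-hydrogen atoms. The reactant, `C[C@H:8]1C[C@@:6]1(C)[C:2](C)(C)[CH:4]=O`, is an aldehyde that also carries a cyclopropane ring. Its formyl carbon is C4, which bears the hydrogen and the oxygen of the aldehyde and is bonded to C2. C2 is a quaternary carbon: it holds C4, two methyl groups and C6. C6 is a ring carbon with a methyl group and no hydrogen, and C8, its neighbour in the ring, bears a methyl group and a hydrogen. The third ring atom is an unlabelled methylene carbon, bonded to both C6 and C8. C6 and C8 are drawn as stereocentres. In the step, C8-C4 forms, and this new bond joins the formyl carbon to the ring carbon that bears the hydrogen. C2-C4 breaks, which detaches the formyl group from the quaternary carbon. C6-C8 breaks, which opens the cyclopropane ring to a chain. C6-C2 rises to a double bond. In the product, `C[C:2](C)=[C:6](C)C[C@H:8](C)[CH:4]=O`, an open-chain aldehyde, C8 bears the formyl group, a methyl group, a hydrogen and the methylene carbon, and it is the one stereocentre drawn. C2 and C6 are the two carbons of a tetrasubstituted alkene: C2 bears two methyl groups, C6 a methyl group and the methylene carbon. In this class one molecule passes through the saddle point; its barriers here are measured from the minimum at the reactant end of the path, at B3LYP-D3(BJ)/def2-SVP, gas phase, on that level's own geometries and harmonic frequencies. Zero-point energy is what a molecule's vibrations keep at absolute zero; a barrier takes in its change from starting point to saddle point. For this step the calculation gives 56.1 kcal/mol in electronic energy and 53.7 kcal/mol with zero-point energy: its correction is -2.4 kcal/mol. -2.8 kcal/mol is the median correction over 406 of the class's steps, and -3.8 kcal/mol to -2.0 kcal/mol holds four in five of them; the step told here lies inside that range. With 2.8 kcal/mol taken off, the electronic barrier met the barrier with zero-point energy within 1.0 kcal/mol in at least four of five counted steps; the same serves for a further step of the class. For this step the median correction gives 53.3 kcal/mol, the computed barrier 53.7 kcal/mol: a gap of 0.4 kcal/mol, inside the margin.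

How often such an estimate holds was counted on some computed cases of the class; for further cases it may hold less often.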